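The forecaster could see the drawn structures, the bonds that change, the level and the medium. It could see no number of the calculation. The drawing is this: `CO[B:3](OC)[C@H:6]1[CH:5]=[CH:8][C:7](Cl)=[CH:1]1>>CO[B:3](OC)[C@@H:5]1[CH:6]=[CH:1][C:7](Cl)=[CH:8]1`.

As drawn, from left to right, this step is a [1,5]-sigmatropic shift of a boryl group around a cyclopentadiene ring. The two sides of this step are mirror images of one molecule, which a drawing without stereo marks does not show: the step is degenerate.

What can be read off the drawing? The ring has five carbon atoms. On the left, boron carries two methoxy groups and stands on C6, and chlorine stands on C7. In the same drawing C5 and C8 share a double bond, and so do C7 and C1. On the way across, B3-C5 forms and B3-C6 breaks. C6-C1 rises to a double bond, and C8-C7 rises to a double bond. C5-C8 drops to a single bond, and C7-C1 drops to a single bond.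

What should the transition state look like? The forecaster pictured boron sliding along the ring edge and binding both carbons at once through its empty p orbital. It reasoned that reactant and product should be equal in energy, so the transition state should be central. Each partial bond should be stretched beyond a normal single bond between boron and carbon, and the forecaster expected the two to be equal in length.

What should set the height of the barrier? The forecaster reasoned that the availability of the boron p orbital would govern it. It thought that donation from the methoxy groups would make the bridged geometry more costly. It expected the chlorine to raise the barrier further.

How long are the two bonds to boron? The path starts from a B3-C6 distance of 1.60 Å at the reactant end of the path and ends with a B3-C5 distance of 1.60 Å at the product end of the path. The structure between these two ends shows a B3-C5 distance of 1.82 Å at the transition state. The forecast of 1.95 Å for B3-C5 turned out 0.13 Å too long, which counts as a hit. The bond that boron is leaving shows a B3-C6 distance of 1.82 Å. The forecast of 1.95 Å for B3-C6 turned out 0.13 Å too long, which counts as a hit.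

How far has each bond come at that point? Bond orders are Wiberg bond orders in the IAO basis and charges are IAO charges, at B3LYP-D3(BJ)/def2-SVP. Boron binds with a bond order of 0.48 for B3-C5 at the transition state and a bond order of 0.48 for B3-C6. In the ring, the bonds running out from the two carbons that trade boron carry a bond order of 1.31 for C6-C1 and a bond order of 1.31 for C5-C8. The pair at the chlorine-bearing carbon carries a bond order of 1.42 for C8-C7 and a bond order of 1.41 for C7-C1. B3-C5 stands at 52% of its change in bond order, and B3-C6 stands at 48% of its change in bond order. The two forming and breaking bonds have made 50% of their change in bond order on average. Along the path the bonds change in one stage. The blind forecast that the transition state would be central holds: this is a central transition state.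

What do the atoms carry along the way? For boron, compare a charge of 0.50 e on B3 at the reactant end of the path with a charge of 0.51 e on B3 at the transition state. For the carbon that boron is leaving, compare a charge of -0.26 e on C6 at the reactant end of the path with a charge of -0.20 e on C6 at the transition state. For the carbon that receives it, compare a charge of -0.14 e on C5 at the reactant end of the path with a charge of -0.20 e on C5 at the transition state.

How high is the barrier, then? What follows is free energy (harmonic, 1 atm) at ωB97M-V/def2-TZVP on geometries from B3LYP-D3(BJ)/def2-SVP in the gas phase, with each barrier counted from the reactant at its lowest located minimum, wherever nothing else is named. Between the two ends of the step the calculation places a 0.0 kcal/mol reaction energy between the reactant and the product, each at its lowest located minimum, in free energy (harmonic, 1 atm) at ωB97M-V/def2-TZVP//B3LYP-D3(BJ)/def2-SVP in the gas phase. The surroundings come next. At B3LYP-D3(BJ)/def2-SVP, in electronic energy, a conductor-like polarizable continuum model of toluene in place of the gas phase lowers the barrier, counted from the reactant at its lowest located minimum, by 1.1 kcal/mol. At B3LYP-D3(BJ)/def2-SVP, in electronic energy, a conductor-like polarizable continuum model of acetonitrile in place of the gas phase lowers the barrier, counted from the reactant at its lowest located minimum, by 2.0 kcal/mol. What remains is the height itself. Level after level on the same structures (the saddle point and the minima on both sides, from B3LYP-D3(BJ)/def2-SVP), the barrier in free energy (harmonic, 1 atm) above the reactant at its lowest located minimum in the gas phase reads 16.0 kcal/mol at B3LYP-D3(BJ)/def2-SVP, 16.6 kcal/mol at B3LYP-D3(BJ)/6-31G(d), 17.1 kcal/mol at B3LYP-D3(BJ)/def2-TZVP, 17.2 kcal/mol at ωB97X-D/6-311+G(d,p) and 15.7 kcal/mol at ωB97M-V/def2-TZVP. The blind forecast of 16.0 kcal/mol for the barrier in free energy (harmonic, 1 atm) above the reactant at its lowest located minimum at ωB97M-V/def2-TZVP//B3LYP-D3(BJ)/def2-SVP in the gas phase turned out 0.3 kcal/mol too high, which counts as a hit.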